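The question set is to trace the reaction `O=c1o[cH:7][cH:1][cH:4][cH:2]1.CC(=O)N[C:9](C)=[CH2:5]>>CC(=O)N[C@:9]1(C)[C@@H:7]2OC(=O)[C@@H:2]([CH:4]=[CH:1]2)[CH2:5]1` along its path from the reactant end to the product end.

The structures come first. In `O=c1o[cH:7][cH:1][cH:4][cH:2]1` C7 carries the ring oxygen, and C2 stands next to the carbonyl carbon of the ring, so the two ends of the chain C7, C1, C4, C2 differ in their neighbours. In `CC(=O)N[C:9](C)=[CH2:5]` C9 carries the amide nitrogen and a methyl group, while C5 is a methylene end with two hydrogens. The amide nitrogen also carries an acetyl group, and this stays in place as drawn. In `CC(=O)N[C@:9]1(C)[C@@H:7]2OC(=O)[C@@H:2]([CH:4]=[CH:1]2)[CH2:5]1` C2 is bonded to C5 and C7 is bonded to C9. Two bonds form, C2-C5 and C7-C9. Among the drawn changes, C5-C9 drops to a single bond, C1-C7 drops to a single bond, C2-C4 drops to a single bond, and C4-C1 rises to a double bond. C9 is now bonded to nitrogen, the methyl carbon, C5 and C7. C7 keeps the ring oxygen, and C2 keeps its bond to the carbonyl carbon, so the ester group between them stays in place as drawn.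

The step drawn here, read from left to right, is a Diels-Alder reaction of a 2-pyrone with an alkene. Along the path the bonds change in one stage.

The calculation follows the changes by distance and bond order, and by bond order is meant the Wiberg bond order in the IAO basis. For the heights that come next, read every energy as electronic energy at B3LYP-D3(BJ)/def2-SVP in the gas phase unless the sentence names something else, and every barrier as measured from the complex of the two partners.

Where on the path does the transition state lie? The transition state lies at 48% of the stretch of the path in which the bonds change. How far have the bond changes come at that point? Judged by how far the bond changes have come at the transition state, 42% on average (under 40% early, over 60% late), the transition state is central; the per cent of the stretch says where it lies on the way, which is another measure. How high does it stand? The calculation puts the climb at a 29.0 kcal/mol barrier in electronic energy above the complex of the two partners at B3LYP-D3(BJ)/def2-SVP in the gas phase, with a 31.1 kcal/mol barrier in electronic energy above the complex of the two partners at ωB97M-V/def2-TZVP//B3LYP-D3(BJ)/def2-SVP in the gas phase beside it.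

The new bonds at C2 and C7 are the ones to look at on the path. For C2-C5 and C7-C9, once 50% of the stretch of the path in which the bonds change lies behind, the electronic energy at B3LYP-D3(BJ)/def2-SVP in the gas phase has come to 29.0 kcal/mol above the complex of the two partners; C2-C5 measures 2.09 Å (bond order 0.48), C7-C9 measures 2.26 Å (0.36).

The next atoms to watch are C5 and C9, the two ends of the alkene. Then, on the same two bonds, once 96% of that stretch lies behind, the energy has come to -1.0 kcal/mol; C2-C5 measures 1.64 Å (bond order 0.92), C7-C9 measures 1.76 Å (0.85).

From the point at 96% of that stretch the energy has 9.0 kcal/mol yet to fall to the minimum at the product end of the path. The step has a -10.0 kcal/mol reaction energy in electronic energy between the minima at the two ends of the path at B3LYP-D3(BJ)/def2-SVP in the gas phase. On the same geometries the more reliable ωB97M-V/def2-TZVP gives this step a reaction energy of -18.8 kcal/mol.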